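The bonds that have to be made and broken are read off the labelled reaction, `[CH3:5][OH:7].C[C@H](C(F)(F)F)[CH:9]=[O:6]>>[CH2:5]=[O:7].C[C@H](C(F)(F)F)[CH2:9][OH:6]`. The step drawn here, read from left to right, is an uncatalysed transfer of two hydrogens from an alcohol to a carbonyl group. The alcohol on the left is methanol, `[CH3:5][OH:7]`: its carbon C5 bears three hydrogens, H5 among them, and its oxygen O7 bears H7. Its partner is an aldehyde, `C[C@@H]([CH:9]=[O:6])C(F)(F)F`, whose carbonyl carbon C9 carries one hydrogen and is bonded to a stereocentre; that neighbouring carbon bears a methyl group, a trifluoromethyl group and a hydrogen. The carbonyl oxygen O6 bears no hydrogen. H5 passes from C5 to C9: H5-C5 breaks and H5-C9 forms. H7 passes from O7 to O6: O7-H7 breaks and H7-O6 forms. C5-O7 rises to a double bond, and C9-O6 drops to a single bond. The products are formaldehyde, `[CH2:5]=[O:7]`, in which C5 bears two hydrogens, and the alcohol `C[C@@H]([CH2:9][OH:6])C(F)(F)F`, in which C9 bears two hydrogens and O6 bears the former H7. The geometries are those optimised in the gas phase, and a solvent model enters by single-point energies on them; a barrier is counted from the separated molecules; every barrier here is an electronic energy at B3LYP-D3(BJ)/def2-SVP. This step's barrier stands at 19.6 kcal/mol in the gas phase and at 21.0 kcal/mol in a conductor-like polarizable continuum model of toluene, and the shift is +1.4 kcal/mol. In the class as counted, 249 steps, the median shift of the barrier is +1.4 kcal/mol; eight of ten lie between +1.0 kcal/mol and +1.7 kcal/mol; this step, itself counted, lies within that span. Where a further step of this class comes in, the class's rule gives that step's barrier in the conductor-like model of toluene as the one in the gas phase plus 1.4 kcal/mol, the margin being 0.4 kcal/mol, the span's greatest distance from the median; the margin speaks of the shift alone and leaves open whether the continuum model is right. For the step at hand, 19.6 kcal/mol plus 1.4 kcal/mol gives 21.0 kcal/mol, the very value computed in the conductor-like model of toluene, to the tenth; the barrier in the gas phase, left as it is, lies 1.4 kcal/mol from the value computed in the conductor-like model of toluene. This step's gas-phase barrier is better taken from ωB97M-V/def2-TZVP, which on the same geometries gives 29.0 kcal/mol.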